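`[CH:3]#[N+:5][S-:6].C[C:8](c1cccnc1)=[CH2:7]`

The bonds to be made, C3-C7 and S6-C8, and the bonds to be reduced in order, C3-N5 and C7-C8, are read from `[CH:3]#[N+:5][S-:6].C[C:8](c1cccnc1)=[CH2:7]>>C[C@:8]1(c2cccnc2)[S:6][N:5]=[CH:3][CH2:7]1`. The step drawn here, read from left to right, is a 1,3-dipolar cycloaddition of a nitrile sulfide to an alkene. The nitrile sulfide is a chain of three heavy atoms with one hydrogen: C3 carries that hydrogen and is triple-bonded to N5, N5 is bonded to the terminal S6, and the drawing places a formal positive charge on N5 and a formal negative charge on S6. The two ends of this chain, C3 and S6, are the atoms that take up new bonds; N5, in the middle, gains none. The alkene is unsymmetrically substituted. Its double bond C7-C8 joins a methylene end, C7, which carries two hydrogens, to C8, which carries no hydrogen and holds two substituents: a methyl group and a pyridine ring. That ring is attached through a ring carbon separated from the ring nitrogen by one further ring carbon, and none of its atoms appears among the bond changes as drawn. The pairing drawn joins the carbon end of the chain, C3, to the methylene end C7, and the sulfur end, S6, to the substituted carbon C8. In the same step C3-N5 drops to a double bond and C7-C8 drops to a single bond. The drawn product is a neutral five-membered ring of C8, S6, N5, C3 and C7, in which C3 keeps its hydrogen, C7 is a ring methylene, and C8 is a stereocentre, drawn as one configuration, bearing the methyl group, the pyridine ring, S6 and C7. In this class two molecules meet at the saddle point; level, geometries and harmonic frequencies: B3LYP-D3(BJ)/def2-SVP; ideal gases, 298.15 K, 1 atm each; barriers count from the separated molecules. A Gibbs free energy of activation adds to the electronic barrier the changes in zero-point energy, thermal enthalpy and, times minus the temperature, entropy. This reaction's barrier: 2.9 kcal/mol in electronic energy, 14.9 kcal/mol in free energy; the correction is +12.0 kcal/mol. The entropy term alone comes to +11.5 kcal/mol: at the saddle point two molecules move as one unit, and free motion has turned into vibration. Four in five of 491 counted reactions of the class show a correction from +12.2 kcal/mol to +14.8 kcal/mol, median +13.3 kcal/mol; here it lies under that range. Among these reactions a correction of +13.3 kcal/mol brought the electronic barrier to the one in free energy, within a margin of 1.5 kcal/mol, in at least four cases in five. Here: 16.2 kcal/mol by the sum, 14.9 kcal/mol by the calculation: 1.3 kcal/mol apart, inside the margin; the margin is the longer of that range's two sides from the median, so a reaction beyond the end nearer the median can still lie inside it.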